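Shown `c1(C(=O)Nc2cc3c(C[C@@H](C[C:1]([O-:6])=O)CC3)cc2)ccc(cc1)/C(N)=N/[H].[CH3:9][Cl:4]>>c1(NC(=O)c2ccc(/C(=N/[H])N)cc2)cc2c(cc1)C[C@@H](C[C:1](=O)[O:6][CH3:9])CC2.[Cl-:4]`, the forecaster thought that nothing would shield the methyl carbon C9 from attack by O6. In kind, the step is an SN2 attack on an alkyl halide by a carboxylate. Two things have to be known about this step: how high its barrier stands, and how long O6-C9 and C9-Cl4 are at the saddle point.

What has to be known about the attacking oxygen? The forecaster reasoned that the bare oxygen anion should be reactive, though delocalised and weaker than an alkoxide. What about the electronic energy alone? The forecaster expected the transition state to lie above the separated partners on that surface. The forecaster thought that the amide or amidine hydrogens could partly stabilise the carboxylate charge, and it reasoned that the transition state would lose part of that stabilisation. That loss should raise the barrier slightly. It reasoned that bringing two molecules together should add a further cost in free energy.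

And the geometry? The forecaster judged that a moderately exothermic step should have a fairly central transition state, slightly early. It expected C9-Cl4 to be stretched from its length in the reactant. It expected O6-C9 to be long there compared with the ester bond.

Each of these questions needs a number. Behind both geometries and energies stands OrbMol v2, which is a neural network potential. The scale is gas-phase free energy (low modes after Grimme, at 298 K and 1 atm), from the isolated molecules, if nothing else is said.

How high is the barrier? The computation returns a barrier of 16.0 kcal/mol. The blind guess of 16.0 kcal/mol for the barrier is exactly the calculated value. What separates the two sides in energy? The balance of the step is a reaction energy that comes to -1.8 kcal/mol between the separated, relaxed molecules of both sides. The path began from one initial conformer.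

Bond orders (Wiberg) and charges are those of GFN2-xTB. How much bonding does the saddle point carry at each bond in question? It shows O6-C9 with a bond order of 0.37 at the saddle point, C9-Cl4 with a bond order of 0.51 and C1-O6 with a bond order of 1.37. What of the charge on the two partners? The substrate has given up charge at the transition state, and the chloromethane has taken up charge at the saddle point.

That leaves the lengths. For the breaking bond C9-Cl4 two distances are needed, and the computed geometries supply a C9-Cl4 distance of 1.81 Å at the start of the path and a C9-Cl4 distance of 2.25 Å in the transition state. The guess of 2.15 Å for C9-Cl4 is 0.10 Å shorter than the calculated value. What of the forming bond O6-C9? The optimised structures show O6-C9 at 1.44 Å at the path's end and an O6-C9 distance of 2.00 Å at the saddle. The guess of 1.98 Å for O6-C9 is 0.02 Å shorter than the calculated value. The potential aims to copy ωB97M-V with def2-TZVPD.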